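Let us put the two molecules on the board: the diene `FC(F)(F)[C:2]([CH:3]=[CH2:6])=[CH2:7]` and the alkene partner `N#C[C:9](C#N)=[CH2:5]`. The trifluoromethyl group sits on C2, an inner carbon of the diene. C7 is a methylene end joined directly to C2, while C6 is the other methylene end, separated from C2 by C3. In the partner, C9 bears both cyano groups, and C5 is a methylene end with no group on it.

Where do the two paths part? Two new bonds must form, and either end of the diene can meet either end of the partner. On the para path, `FC(F)(F)[C:2]([CH:3]=[CH2:6])=[CH2:7].N#C[C:9](C#N)=[CH2:5]>>N#C[C:9]1(C#N)[CH2:6][CH:3]=[C:2](C(F)(F)F)[CH2:7][CH2:5]1`, C6-C9 forms and C7-C5 forms, giving `N#CC1(C#N)CC=C(C(F)(F)F)CC1`. On the meta path, `FC(F)(F)[C:2]([CH:3]=[CH2:6])=[CH2:7].N#C[C:9](C#N)=[CH2:5]>>N#C[C:9]1(C#N)[CH2:7][C:2](C(F)(F)F)=[CH:3][CH2:6][CH2:5]1`, C6-C5 forms and C7-C9 forms, giving `N#C[C:9]1(C#N)[CH2:5][CH2:6][CH:3]=[C:2](C(F)(F)F)[CH2:7]1`. Each product is a six-membered ring. In the para product C2 stands across the ring from C9, and in the meta product C2 and C9 are joined through C7 alone. Whichever way the ring closes, C3-C2 rises to a double bond, C6-C3 drops to a single bond, C2-C7 drops to a single bond and C9-C5 drops to a single bond.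

From these drawings one would expect the trifluoromethyl group to make the choice. The forecaster reasoned that this group would pull density out of the diene and that C5 would be the electrophilic end of the partner. The forecaster expected that attack of C5 on C7 would put positive charge directly on C2, next to the trifluoromethyl group. Attack of C5 on C6 should leave C2 as the central carbon of an allyl cation, where the charge would be smallest. The forecaster also reasoned that C7 would be the less nucleophilic terminus. The forecaster expected that the meta path would have the lower barrier.

Here the level is ωB97M-V/def2-TZVP//B3LYP-D3(BJ)/def2-SVP in the gas phase, energies are told in electronic energy and a barrier is measured from the separated molecules, save where something else is named. The blind forecast that the meta path would have the lower barrier does not hold: the barrier in electronic energy above the separated molecules at ωB97M-V/def2-TZVP//B3LYP-D3(BJ)/def2-SVP in the gas phase on the meta path, 14.9 kcal/mol, and that on the para path, 14.7 kcal/mol, are about the same. Setting the two side by side, the barrier in electronic energy above the separated molecules at ωB97M-V/def2-TZVP//B3LYP-D3(BJ)/def2-SVP in the gas phase of the para path and that of the meta path lie 0.2 kcal/mol apart, which counts as about the same. The para path and the meta path lie too close to name a winner.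

We turn now to the saddle points themselves. At each transition state the reacting atoms form a ring of six atoms. Charges are IAO charges and bond orders are Wiberg bond orders in the IAO basis, at B3LYP-D3(BJ)/def2-SVP. The transition state is early in both paths. The two paths are about the same in the mean share of their change in bond order that the two forming bonds have made, the charge on C6 and the synchronicity, all at the transition state.

What we can still do is look at the new bonds path by path. On the board, the para path pairs C5 with C7 and C9 with C6, and the meta path pairs C5 with C6 and C9 with C7. At the para transition state, C6-C9 is less advanced than C7-C5. At the meta transition state, C6-C5 is further along than C7-C9.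

Next we write the charges on the same three atoms under each path. The para saddle point carries a charge of -0.24 e on C7 at the para transition state, a charge of -0.22 e on C5 and a charge of -0.09 e on C9. The meta saddle point carries a charge of -0.22 e on C7 at the meta transition state, a charge of -0.21 e on C5 and a charge of -0.10 e on C9.

Now the two products. The reaction energy in electronic energy between the separate, relaxed molecules of the two sides at ωB97M-V/def2-TZVP//B3LYP-D3(BJ)/def2-SVP in the gas phase on the meta path, -49.3 kcal/mol, and that on the para path, -49.4 kcal/mol, are about the same.

One more pair of barriers goes on the board. The para path has a 7.0 kcal/mol barrier in electronic energy above the separated molecules at B3LYP-D3(BJ)/def2-SVP in the gas phase on the para path. The meta path has an 8.0 kcal/mol barrier in electronic energy above the separated molecules at B3LYP-D3(BJ)/def2-SVP in the gas phase on the meta path.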